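Look at the reaction as drawn, `[CH:2]#[N+:4][CH2-:8].[CH2:5]=[O:9]>>[CH:2]1=[N:4][CH2:8][O:9][CH2:5]1`. Two bonds have to form, C2-C5 and C8-O9. C5-O9 drops to a single bond, and C2-N4 drops from a triple to a double bond. Does anything break outright? No: the two molecules join at both ends, and the product, `C1=NCOC1`, is a five-membered ring.

Now make one change. Replace the hydrogen on C2 by an ethyl group, and the first reactant becomes `[CH2-:8][N+:4]#[C:2]CC`, while `[CH2:5]=[O:9]` stays as it is. Where does the new group sit? Directly on C2, an atom that gains a bond in C2-C5. At the other end of the same reactant, with N4 in between, stands C8, the carbon of C8-O9.

You now have two open questions. What does the ethyl group do to the barrier? And what do you find at the reacting atoms?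

Take the barrier. For all the energies that come next, energies are given in electronic energy at ωB97M-V/def2-TZVP//B3LYP-D3(BJ)/def2-SVP in the gas phase, unless something else is named, and a barrier is counted from the separated molecules. In the calculation, going from the hydrogen member to the ethyl member lowers the barrier in electronic energy above the separated molecules at ωB97M-V/def2-TZVP//B3LYP-D3(BJ)/def2-SVP in the gas phase by 1.6 kcal/mol, from -1.7 kcal/mol to -3.3 kcal/mol.

Now put the two transition states side by side. For this comparison, charges are IAO charges and bond orders are Wiberg bond orders in the IAO basis, at B3LYP-D3(BJ)/def2-SVP. Where on the path do they stand? The transition state is early in both members.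

Next come the two forming bonds, C2-C5 and C8-O9, and the two atoms of the other reactant, C5 and O9. How far have the bonds come, and how evenly? The calculation gives a plain answer: the two members are about the same in the mean share of their change in bond order that the two forming bonds have made, the charge on C5, the charge on O9 and the synchronicity, all at the transition state.

Turn your attention to what differs. Begin at the atom that carries the change. What charge sits on C2? The charge on C2 at the transition state of the ethyl member, 0.06 e, is more positive than that at the transition state of the hydrogen member, -0.09 e.

Then go along the reactant, past N4, to the carbon that bonds to O9. What charge does C8 carry? The charge on C8 at the transition state of the ethyl member, -0.17 e, is more negative than that at the transition state of the hydrogen member, -0.14 e.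

Where does the step end, once the ring has closed? The reaction energy in electronic energy between the separate, relaxed molecules of the two sides at ωB97M-V/def2-TZVP//B3LYP-D3(BJ)/def2-SVP in the gas phase for the hydrogen member, -65.6 kcal/mol, is higher than that for the ethyl member, -68.0 kcal/mol.

Finally, go back to the barriers and take them at the level of the geometries. Set this beside the two values you already have: the barrier in electronic energy above the separated molecules at B3LYP-D3(BJ)/def2-SVP in the gas phase for the hydrogen member, -3.1 kcal/mol, is higher than that for the ethyl member, -5.1 kcal/mol.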